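`C[S:3]C.C=CC[CH2:6][Br:7]`

Take a look at the two reacting atoms as they are drawn, and you will see what each one carries. S3 is a sulfur with two methyl groups on it. C6 is a methylene carbon that bears Br7, and one further methylene stands between C6 and the vinyl group of the chain. Here is the step: `C[S:3]C.C=CC[CH2:6][Br:7]>>C=CC[CH2:6][S+:3](C)C.[Br-:7]`. The step drawn here, read from left to right, is a bimolecular alkylation of a sulfide by an alkyl halide to a sulfonium salt. On the right you find a formal positive charge on S3 and a bromide anion. S3-C6 forms and C6-Br7 breaks, and these are the two bonds you have to watch.

What would you guess from these structures alone? The forecaster reasoned that C6 would behave like the carbon of a simple unbranched primary bromide. It expected the vinyl group to give the transition state no conjugative help. The forecaster judged that the sulfide would be a good partner for this carbon but would be weaker than an anionic nucleophile. It expected bromide to be a good leaving group. From these points the barrier should be typical of a neutral sulfide displacing bromide from a primary carbon in a polar medium. The forecaster reasoned that both bonds would change in one concerted motion through a single transition state, with no intermediate. With two neutral partners going to charge-separated products, the transition state was expected to be central. The forecaster expected C6-Br7 to break slightly ahead of the forming S3-C6.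

Now for what the calculation has to say. What follows is electronic energy at B3LYP-D3(BJ)/ma-def2-SVP (with p functions on hydrogen) in a conductor-like polarizable continuum model of acetonitrile wherever nothing else is named, with each barrier counted from the complex of the two partners; the geometries were optimised in that medium too. The bond orders are of Wiberg's kind, in the IAO basis and the charges are IAO charges.

Start with S3 and C6, the pair that has to bond. 4% into the stretch of the path in which the bonds change, the electronic energy at B3LYP-D3(BJ)/ma-def2-SVP (with p functions on hydrogen) in a conductor-like polarizable continuum model of acetonitrile stands at 5.9 kcal/mol above the complex of the two partners; S3-C6 is 2.97 Å long (bond order 0.05), C6-Br7 is 2.12 Å long (0.87).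

Where does the transition state lie? The transition state lies at 47% of the stretch of the path in which the bonds change. The blind forecast that the transition state would be central holds: judged by how far the bond changes have come at the transition state, 45% on average (under 40% early, over 60% late), the transition state is central; the per cent of the stretch says where it lies on the way, which is another measure.

How high does the path climb to reach it? The calculation gives a barrier in electronic energy above the complex of the two partners at ωB97M-V/def2-TZVP//B3LYP-D3(BJ)/ma-def2-SVP (with p functions on hydrogen) in a conductor-like polarizable continuum model of acetonitrile that comes to 20.1 kcal/mol. Next to that figure stands a barrier in electronic energy above the complex of the two partners at B3LYP-D3(BJ)/ma-def2-SVP (with p functions on hydrogen) in a conductor-like polarizable continuum model of acetonitrile that comes to 14.6 kcal/mol. The blind forecast of 22.0 kcal/mol for the barrier in electronic energy above the complex of the two partners at B3LYP-D3(BJ)/ma-def2-SVP (with p functions on hydrogen) in a conductor-like polarizable continuum model of acetonitrile was 7.4 kcal/mol too high.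

How many stages does the path pass through? The blind forecast that the path would run in one stage holds: the path has a single stage.

Now to the sequence of the two bond changes: the forecast that C6-Br7 would change before S3-C6 along the path stays open: the calculation does not settle it.

Take the three atoms S3, C6 and Br7 once more. 95% into the stretch of the path in which the bonds change, the electronic energy at B3LYP-D3(BJ)/ma-def2-SVP (with p functions on hydrogen) in a conductor-like polarizable continuum model of acetonitrile stands at 0.0 kcal/mol above the complex of the two partners; S3-C6 is 2.01 Å long (bond order 0.86), C6-Br7 is 2.98 Å long (0.05). The point at 95% of that stretch is not the path's end: its energy stands 11.2 kcal/mol above the minimum at the product end of the path. For the step the calculation finds a reaction energy of -11.2 kcal/mol in electronic energy between the minima at the two ends of the path at B3LYP-D3(BJ)/ma-def2-SVP (with p functions on hydrogen) in a conductor-like polarizable continuum model of acetonitrile.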